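`Cl[c:5]1o[cH:9][cH:4][cH:2]1.O=C/[CH:7]=[CH:3]/c1ccco1`

Start with the ring of atoms in which the bonds change: C5, C2, C4 and C9 of the chlorofuran `Clc1ccco1`, and C3 and C7 of the enal `O=C/C=C/c1ccco1`. At the saddle point these six reacting atoms form a ring, and its shape is endo, with the aldehyde's carbonyl group s-cis to the reacting C7-C3 double bond. With labels the step reads `Cl[c:5]1o[cH:9][cH:4][cH:2]1.O=C/[CH:7]=[CH:3]/c1ccco1>>O=C[C@H:7]1[C@:5]2(Cl)O[C@@H:9]([CH:4]=[CH:2]2)[C@@H:3]1c1ccco1`.

What can you read off the drawing? Two new bonds: C5-C7 forms and C9-C3 forms. C5 carries the chlorine, C7 carries the aldehyde group, and C3 carries the second furan ring. Within the chlorofuran, C5-C2 drops to a single bond, C4-C9 drops to a single bond, and C2-C4 rises to a double bond. In the enal, C7-C3 drops to a single bond. The product is `O=C[C@@H:7]1[C@@H:3](c2ccco2)[C@@H:9]2[CH:4]=[CH:2][C@@:5]1(Cl)O2`, with the ring oxygen as a bridge from C5 to C9.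

Where do the geometries come from? The saddle point and the minima on both sides were optimised at B3LYP-D3(BJ)/def2-SVP in the gas phase; every other level is a single point on those structures. A word on convention: unless something else is named, an energy here is an electronic energy at B3LYP-D3(BJ)/def2-SVP in the gas phase, and a barrier is counted from the separated molecules.

Now you can ask two things. What does going to each other level do to the barrier? And how high is the barrier at each?

Take the shifts one level at a time. Set against B3LYP-D3(BJ)/def2-SVP, M06-2X/def2-TZVP//B3LYP-D3(BJ)/def2-SVP raises the barrier, counted from the separated molecules, by 3.5 kcal/mol, both in electronic energy in the gas phase. Next, set against B3LYP-D3(BJ)/def2-SVP, PBE0-D3(BJ)/def2-SVP//B3LYP-D3(BJ)/def2-SVP lowers the barrier, counted from the separated molecules, by 4.0 kcal/mol, both in electronic energy in the gas phase. And the third? Set against B3LYP-D3(BJ)/def2-SVP, ωB97X-D/6-311+G(d,p)//B3LYP-D3(BJ)/def2-SVP raises the barrier, counted from the separated molecules, by 2.5 kcal/mol, both in electronic energy in the gas phase.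

The barriers themselves come in the same order of levels: on the geometries optimised at B3LYP-D3(BJ)/def2-SVP, the saddle point's and those of the minima on both sides, the barrier in electronic energy above the separated molecules in the gas phase comes to 18.1 kcal/mol at B3LYP-D3(BJ)/def2-SVP, 21.6 kcal/mol at M06-2X/def2-TZVP, 14.1 kcal/mol at PBE0-D3(BJ)/def2-SVP and 20.6 kcal/mol at ωB97X-D/6-311+G(d,p).

What of the reaction energy? At the geometry's own level the calculation finds a -2.9 kcal/mol reaction energy in electronic energy between the separate, relaxed molecules of the two sides at B3LYP-D3(BJ)/def2-SVP in the gas phase. The first single point yields a -4.4 kcal/mol reaction energy in electronic energy between the separate, relaxed molecules of the two sides at M06-2X/def2-TZVP//B3LYP-D3(BJ)/def2-SVP in the gas phase. Then you have a -11.8 kcal/mol reaction energy in electronic energy between the separate, relaxed molecules of the two sides at PBE0-D3(BJ)/def2-SVP//B3LYP-D3(BJ)/def2-SVP in the gas phase. The remaining level comes to a -9.1 kcal/mol reaction energy in electronic energy between the separate, relaxed molecules of the two sides at ωB97X-D/6-311+G(d,p)//B3LYP-D3(BJ)/def2-SVP in the gas phase.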